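On seeing `COC(OC)/[N:7]=[C:3](\C)[O:2][C:8](C)=O>>COC(OC)[N:7]([C:3](C)=[O:2])[C:8](C)=O`, the thought that comes to mind is of an acetyl group on the move. The drawing can be read atom by atom. In the reactant, N7 carries the dimethoxymethyl group and is double-bonded to C3. C3 carries a methyl group and O2, and O2 carries the acetyl group through C8. In the product, N7 carries the dimethoxymethyl group and two acetyl groups, one of them built on C3 and the other on C8. Neither side of the drawing holds a ring. N7-C8 forms and O2-C8 breaks. In the same step C3-O2 rises to a double bond and C3-N7 drops to a single bond. The dimethoxymethyl group and the two methyl groups keep their bonds as drawn.

The step drawn here, read from left to right, is a Mumm rearrangement.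

The forecaster reasoned that N7 would attack the acetyl carbon C8 as the bond from C8 to O2 gave way. It pictured N7, C3, O2 and C8 closed into a ring at the saddle point. The forecaster reasoned that the link from N7 through C3 to O2 would force an acute angle of approach at C8. It expected an unfavourable in-plane arrangement there as well. The forecaster argued that the dimethoxymethyl group would mildly withdraw electrons through its two oxygens and somewhat dampen the nucleophilicity of N7. The methyl groups on C3 and C8 were expected to act as spectators. The forecaster concluded that the barrier should lie in the range of uncatalysed migrations through such a ring.

For the geometry, the forecaster reasoned that a carbon passed between two heteroatoms in one motion should give nearly symmetric partial bonds. It pictured N7-C8 as somewhat stretched at the saddle point. It pictured O2-C8 as already elongated from a normal ester value. The forecaster concluded that bond formation and bond cleavage should have come roughly equally far, and that the transition state should be central.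

The calculation locates a transition state with a single imaginary frequency of 348i cm-1. How high does it stand? Energies are given in free energy (harmonic, 1 atm) at ωB97M-V/def2-TZVP//B3LYP-D3(BJ)/def2-SVP in the gas phase, unless something else is named, and a barrier is counted from the minimum at the reactant end of the path. For this step the calculation gives a 16.9 kcal/mol barrier in free energy (harmonic, 1 atm) above the minimum at the reactant end of the path at ωB97M-V/def2-TZVP//B3LYP-D3(BJ)/def2-SVP in the gas phase. The blind forecast of 30.0 kcal/mol for the barrier in free energy (harmonic, 1 atm) above the minimum at the reactant end of the path at ωB97M-V/def2-TZVP//B3LYP-D3(BJ)/def2-SVP in the gas phase lies 13.1 kcal/mol over the calculated value. The whole step comes to a close with a reaction energy in free energy (harmonic, 1 atm) between the minima at the two ends of the path at ωB97M-V/def2-TZVP//B3LYP-D3(BJ)/def2-SVP in the gas phase that comes to -8.9 kcal/mol.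

What do the two changing bonds look like at the saddle point? The forming bond stands with an N7-C8 distance of 1.92 Å at the transition state. The forecast of 1.80 Å for N7-C8 is 0.12 Å shorter than the calculated value and counts as a hit. That same bond arrives at an N7-C8 distance of 1.46 Å at the product end of the path. The breaking bond sets out from an O2-C8 distance of 1.40 Å at the reactant end of the path. The optimised saddle point has an O2-C8 distance of 1.76 Å at the transition state, and the forecast of 1.75 Å for O2-C8 is 0.01 Å shorter than the calculated value and counts as a hit.

Lengths are one measure, and the electrons offer another. Here, by bond order is meant the Wiberg bond order in the IAO basis, by charge the IAO charge, at B3LYP-D3(BJ)/def2-SVP. Three atoms of the reacting core can be followed along the path. The nitrogen N7 carries -0.37 e on N7 at the reactant end of the path and then -0.33 e on N7 at the transition state. The oxygen O2 carries -0.33 e on O2 at the reactant end of the path and then -0.42 e on O2 at the transition state. The acetyl carbon C8 carries 0.54 e on C8 at the reactant end of the path and then 0.51 e on C8 at the transition state.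

The saddle point itself has an N7-C8 bond order of 0.40 alongside an O2-C8 bond order of 0.48. Around C3 the structure shows a C3-O2 bond order of 1.32 and a C3-N7 bond order of 1.52. In the motion across the saddle, N7-C8 makes up 41% of the stretching of the two forming and breaking bonds in the imaginary mode, and O2-C8 makes up 59% of the stretching of the two forming and breaking bonds in the imaginary mode.

How far along the path do the bonds stand? N7-C8 stands at 42% of its change in bond order at the transition state, and O2-C8 stands at 49% of its change in bond order. On average the two forming and breaking bonds stand at 45% of their change in bond order, and the calculation adds a synchronicity of 0.92 at the transition state. As for the place of the saddle point on the path, the blind forecast that the transition state would be central holds: this is a central transition state.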